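Student: How close can somebody come to the transition state of this hydrogen addition when only the drawn structures are at hand?

Let us begin with what the forecaster could see, and what not. It had the two reactants, the product, the bonds that change, and the name of the method. It had no energy, no distance and no bond order from any calculation. The whole step is `NC(=O)[C-:8]=[N+:3]=[CH2:4].[H][H]>>NC(=O)[CH2:8][N:3]=[CH2:4]`. To fix the names, partner A is `[CH2:4]=[N+:3]=[C-:8]C(N)=O`, which bears N3, C4 and C8, and partner B is `[H][H]`, which bears Ha and Hb. In the drawing C8 bears a formal negative charge and N3 a formal positive one, and an amide group hangs on C8. Both hydrogen atoms end up on the same carbon: C8-Ha forms, C8-Hb forms, and Ha-Hb breaks. The three reacting atoms therefore make a ring of three at the saddle point.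

Now the reasoning. The forecaster pictured C8 as a stabilised singlet carbene carbon with a lone pair and a partly filled empty orbital. It reasoned that the hydrogen molecule would approach side-on, giving density to that empty orbital and taking some back from the lone pair. The forecaster argued that donation from N3 and conjugation with the amide carbonyl should stabilise the reactant, and that the empty orbital would be harder to reach. The forecaster concluded that the hydrogen molecule would have to be stretched before bonding to C8 pays. Against this, the forecaster held that two new bonds from carbon to hydrogen in exchange for one bond between hydrogens should give a strong driving force. Weighing the two, it expected a barrier that stays passable. For the geometry the forecaster expected Hb to be the hydrogen still standing off from C8, and it expected Ha-Hb to be stretched beyond its resting length yet unbroken. Between the driving force and the stabilised reactant, the forecaster judged that the transition state should be central.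

Then the calculation. For the geometry of the saddle point it gives 1.74 Å for C8-Ha and 1.35 Å for C8-Hb and 0.88 Å for Ha-Hb at the transition state. For scale, the free hydrogen molecule shows an Ha-Hb distance of 0.76 Å at the reactant end of the path, and the finished bond shows a C8-Hb distance of 1.11 Å at the product end of the path. Of the two carbon-hydrogen contacts, C8-Hb at the transition state, 1.35 Å, is shorter than C8-Ha, 1.74 Å. The guess that Hb would be the one standing off from C8 therefore does not hold, though the two hydrogens start out equivalent. The vibration that carries the system across the saddle point appears as a single imaginary frequency of 914i cm-1.

Distances tell only part of how far a bond has come, and for the rest a convention is needed: charges are IAO charges and bond orders are Wiberg bond orders in the IAO basis, at B3LYP-D3(BJ)/def2-SVP. By that measure C8-Hb has covered 44% of the way to its product bond order at the transition state, while C8-Ha has covered 27% of the way to its product bond order. For the bond that is given up, Ha-Hb has covered 46% of the way to its product bond order. Over all of them, the three forming and breaking bonds have made 39% of their change in bond order on average. As to the course of the path, along the path the bonds change in one stage.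

How high is the climb? A word on the bookkeeping is due here: barriers are counted from the separated molecules; unless something else is named they are given in electronic energy, in the gas phase, at ωB97M-V/def2-TZVP//B3LYP-D3(BJ)/def2-SVP. The calculation gives a 21.5 kcal/mol barrier in electronic energy above the separated molecules at ωB97M-V/def2-TZVP//B3LYP-D3(BJ)/def2-SVP in the gas phase. What does that climb consist of? At the level of the geometry, the 15.8 kcal/mol of electronic energy to distort partner A, the 4.2 kcal/mol of electronic energy to distort partner B and the electronic interaction energy of -1.6 kcal/mol between them add up to the barrier of 18.4 kcal/mol in electronic energy above the separated molecules at B3LYP-D3(BJ)/def2-SVP in the gas phase.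

That leaves the verdicts, guess by guess. On the height: the blind forecast of 32.0 kcal/mol for the barrier in electronic energy above the separated molecules at ωB97M-V/def2-TZVP//B3LYP-D3(BJ)/def2-SVP in the gas phase came out 10.5 kcal/mol too high. On the nearer hydrogen: the blind forecast of 1.60 Å for C8-Hb at the transition state came out 0.25 Å too long. On the hydrogen molecule itself: the forecast of 1.00 Å for Ha-Hb came out 0.12 Å too long, which counts as a hit. On the place of the saddle point along the path: the blind forecast that the transition state would be central does not hold: the transition state is early.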